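`CC(C)C[C@@H:3]1[CH:2]=[CH:6][O:8]1>>CC(C)C/[CH:3]=[CH:2]/[CH:6]=[O:8]`

`C[Si](C)(C)[C@H:3]1[CH:2]=[CH:6][O:8]1>>C[Si](C)(C)/[CH:3]=[CH:2]/[CH:6]=[O:8]`

The pair shown is made of two reactions of a single class: from left to right as drawn, a four-electron ring opening of a 2H-oxete each time.

Same in the isobutyl member and the trimethylsilyl member: a four-membered ring with one oxygen on the left-hand side, an open chain ending in an aldehyde on the right-hand side. Ring order, for my notes: C3, C2, C6, O8, then back to C3, with the double bond between C2 and C6. O8-C3 breaks. O8-C6 rises to a double bond. C2-C3 rises to a double bond. C6-C2 drops to a single bond. The right-hand chain reads C3, C2, C6, O8, with O8 the aldehyde oxygen.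

The one group changed is the one on C3: isobutyl in the isobutyl member, trimethylsilyl in the trimethylsilyl member. On the left-hand side it sits on the ring carbon bonded to O8, directly on an atom whose bonds change. On the right-hand side it sits on that same atom, C3, now the chain end opposite O8.

The reaction energies compared are electronic ones, from the single level B3LYP-D3(BJ)/def2-SVP; two reaction energies within 1.0 kcal/mol of each other are too close to call; otherwise the more negative one is named as the lower; the same structures, those optimised in the gas phase, are used in both media; a reaction energy is, for both members, the difference between the reactant and the product, each at its lowest located minimum, left-hand side subtracted from right-hand side.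

In the gas phase the isobutyl member shows a reaction energy of -29.4 kcal/mol, the trimethylsilyl member one of -30.5 kcal/mol; the trimethylsilyl member's reaction energy is the lower of the two, by 1.1 kcal/mol.

For the reaction energy in a conductor-like polarizable continuum model of acetonitrile the calculation returns -31.3 kcal/mol for the isobutyl member and -31.9 kcal/mol for the trimethylsilyl member: a difference of 0.6 kcal/mol, too close to call.

The difference, the trimethylsilyl member's reaction energy less the isobutyl member's, is itself a reaction energy: that of a formal exchange, the trimethylsilyl member's reaction run forwards and the isobutyl member's run backwards.

Between the gas phase and the conductor-like model of acetonitrile the shifts in reaction energy are -1.9 kcal/mol for the isobutyl member, -1.4 kcal/mol for the trimethylsilyl member: the difference goes from -1.1 kcal/mol to -0.6 kcal/mol, a change of 0.5 kcal/mol.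

In this class, where 368 pairs of 264 reactions are counted, the median shift of a reaction energy is 1.0 kcal/mol in size, the median change of a difference 0.6 kcal/mol; eight in ten differences change by 1.1 kcal/mol or less; of 303 pairs with a lower member in the gas phase, that member is still the lower in the conductor-like model of acetonitrile in 289, the other one in none, and the call is too close in 14; this pair was itself counted.

On a further pair from this class, carry the difference in the gas phase over unchanged; eight times out of ten the difference in the conductor-like model of acetonitrile lies within 1.1 kcal/mol of that; the ranking is kept in 289 of 303 ranked pairs; the 0.6 kcal/mol of a difference compares with 1.0 kcal/mol for a reaction energy on its own: larger, though not double; the 1.1 kcal/mol reflects how the differences scatter, not how accurate the continuum model is.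

For this pair the rule is off by 0.5 kcal/mol, a miss within the 1.1 kcal/mol that covers eight pairs in ten; in the gas phase the lower reaction energy belongs to the trimethylsilyl member; in the conductor-like model of acetonitrile the call is too close.

How often such an estimate holds was counted on some computed cases of the class; for further cases it may hold less often.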